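Student: How far along its path does the saddle point of this step lie, and does the step go with the others of its class?

Tutor: Let us begin with what the drawing of the reactant gives us, `O=[c:9]1[o:1][n:6][c:8](-[c:4]2ccccc2Cc2ccccc2)[o:7]1`. C8 carries a single substituent, an aryl ring joined to it through C4. The ring position next to C4 bears a benzyl group, a methylene carbon linked to a second phenyl ring. N6 carries no group beyond its two ring neighbours, C8 and O1. C9 carries an exocyclic carbonyl oxygen, and its ring neighbours are O1 and O7. O7 in turn links C9 to C8. The dioxazolone ring of the reactant has five members: two carbons, two oxygens and one nitrogen.

Now the whole step as drawn: `O=[c:9]1[o:1][n:6][c:8](-[c:4]2ccccc2Cc2ccccc2)[o:7]1>>O=[C:9]=[O:1].c1ccc(Cc2cccc[c:4]2[N:6]=[C:8]=[O:7])cc1`. As drawn, from left to right, this step is a loss of carbon dioxide from a dioxazolone to an isocyanate (the Lossen type).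

Set the two sides against each other, atom by atom. On the right, C9 stands with O1 and its carbonyl oxygen as carbon dioxide. Two bonds tie this unit to the rest of the ring: C9-O7 breaks and N6-O1 breaks. O1-C9 rises to a double bond. What remains is the chain of C4, N6, C8 and O7. Here C4-C8 breaks and C4-N6 forms, so the aryl ring leaves C8 and ends on N6. C8-O7 rises to a double bond, and C8 is left with N6 and O7 as its only neighbours. That makes three bonds that break and one that forms, with two other bonds that gain order. The benzyl group stays on the aryl ring, next to C4, on both sides of the arrow. In the isocyanate, N6 and the benzyl group therefore stand on neighbouring ring carbons. The question for the path is how far the four bonds C4-N6, C4-C8, N6-O1 and C9-O7 have come at the saddle point.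

A bond's progress is the share made of its change in Wiberg bond order from end to end of the path; the energies, electronic, in the gas phase, at B3LYP-D3(BJ)/def2-SVP, count from the minimum at the reactant end of the path. 38.0 kcal/mol up to the saddle point, -48.9 kcal/mol from end to end of the path. The saddle point has C4-N6 at 2.13 Å (bond order 0.19), C4-C8 at 1.53 Å (bond order 0.83), N6-O1 at 1.96 Å (bond order 0.33) and C9-O7 at 2.04 Å (bond order 0.25). On the mean the four forming and breaking bonds have come 45% of their way at the saddle point; the 65 steps of its class computed alike show a median of 45%, eight of ten between 44% and 46%: this step lies at that median. Of these steps the half with a reaction energy of -46.0 kcal/mol or under has its saddle points at a median of 45%, the other half at 46%: in this class the two halves do not part clearly; this step is of the more downhill half. Three classes, computed alike and ordered by their median reaction energies, each with that median and, behind it, the median of how far the bonds have come at its saddle points: this step's own class, 65 steps: -46.0 kcal/mol, 45%; 209 steps of the kind a four-electron ring opening of a 2H-oxete: -27.6 kcal/mol, 48%; 152 steps of the kind a [1,5]-sigmatropic shift of a silyl group around a cyclopentadiene ring: +1.4 kcal/mol, 51%.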